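In `O=[S@:4]1[O:6][CH2:3][CH:9]=[CH:2][C@H:8]1c1ccccc1F>>O=[S:4]=[O:6].Fc1ccccc1/[CH:8]=[CH:2]\[CH:9]=[CH2:3]`, with C8-S4 and C3-O6 to be broken, what does each side hold, and which bonds are gone or new between the labelled atoms?

As drawn, from left to right, this step is a retro-hetero-Diels-Alder loss of sulfur dioxide from a sultine to a diene.

C8-S4 and C3-O6 break, and S4 and O6 leave the ring as one small molecule. No new link joins atoms that were apart in the drawing. Instead, C8-C2 rises to a double bond, C9-C3 rises to a double bond and O6-S4 rises to a double bond, while C2-C9 drops to a single bond.

On the left stands one molecule, the sultine `O=[S@:4]1[O:6][CH2:3][CH:9]=[CH:2][C@H:8]1c1ccccc1F`, a six-membered ring of S4, O6, C3, C9, C2 and C8. S4 carries a terminal doubly bonded oxygen besides O6. C3 is a methylene carbon, and C8 carries one hydrogen and an ortho-fluorophenyl group. S4 and C8 are both drawn as stereocentres.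

On the right stand two molecules. One is sulfur dioxide, `O=[S:4]=[O:6]`, in which S4 holds O6 and the former terminal oxygen. The other is the diene `[CH2:3]=[CH:9]/[CH:2]=[CH:8]\c1ccccc1F`, an open chain of C8, C2, C9 and C3, with the ortho-fluorophenyl group on C8 and a methylene end at C3. Its C8-C2 double bond is drawn cis, with the aryl group and C9 on the same side. The right side of the drawing has no stereocentre.

Energies, geometries and harmonic frequencies alike come from B3LYP-D3(BJ)/def2-SVP, gas phase; throughout this class one molecule becomes two; both reaction energies are taken between the separate, relaxed molecules of the two sides, the reactant side's energy being taken off the product side's; free energies are for ideal gases at 298.15 K, each species at 1 atm.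

The correction of this step is -16.2 kcal/mol: its reaction energy is 14.8 kcal/mol in electronic energy and -1.4 kcal/mol in free energy.

-14.0 kcal/mol is the entropy term by itself: splitting one molecule into two trades vibration for translation and rotation; beside the entropy term stands -2.2 kcal/mol of zero-point energy and thermal enthalpy.

Taking every class together, over 8,144 computed steps in which one molecule becomes two, none larger than 24 non-hydrogen atoms, the middle one of the corrections is -15.1 kcal/mol; four in five stay between -17.1 kcal/mol and -13.3 kcal/mol; for a similar step of a class not counted here: take 15.1 kcal/mol off its electronic reaction energy; margin 2.0 kcal/mol. The margin is too narrow for some kinds of splitting, though, which take off about 18 kcal/mol.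

Narrowed to this class (326 counted steps) the median correction is -16.3 kcal/mol and four in five fall between -17.0 kcal/mol and -15.7 kcal/mol; this step lies inside that range.

On a further step of the class the estimate of the reaction energy in free energy is its electronic reaction energy less 16.3 kcal/mol, give or take 0.7 kcal/mol (how far that range reaches from its median); the two margins come from how far the corrections scatter; the error of the level itself is in neither.

On this step the coarser rule gives -0.3 kcal/mol against -1.4 kcal/mol computed: 1.1 kcal/mol apart, inside the coarser rule's margin of 2.0 kcal/mol.

By the class's median, 14.8 kcal/mol less 16.3 kcal/mol, the estimate for this step is -1.5 kcal/mol: a gap of 0.1 kcal/mol to the computed -1.4 kcal/mol, inside the class's margin of 0.7 kcal/mol; here the class's rule comes nearer. The def2-SVP basis is too small for the bonds of oxidised sulfur. On the same geometries the more reliable ωB97M-V/def2-TZVP gives this step an electronic reaction energy of +8.7 kcal/mol.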